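The question asks which bonds change in the step `C[C@:1]1(C(F)F)[CH2:3][C:5](=O)[O:7]1>>C[C:1](C(F)F)=[CH2:3].O=[C:5]=[O:7]` and what barrier the calculation assigns to it.

Two bonds have to break, C3-C5 and C1-O7, and no new bond forms between atoms that were apart in the reactant. C3-C1 rises to a double bond, and O7-C5 rises to a double bond. Those four bonds are the whole of the change.

The reactant `C[C@:1]1(C(F)F)[CH2:3][C:5](=O)[O:7]1` is a lactone with a four-membered ring, and the ring runs C1, C3, C5, O7 and back to C1. C1 carries the methyl group, the difluoromethyl group and the two ring bonds, to C3 and to O7, and it is the one stereocentre of the molecule. C3 is a methylene group between C1 and C5. C5 is the carbonyl carbon, with its exocyclic oxygen double-bonded and a single bond to O7 in the ring. O7 is the ring oxygen, bonded to C5 and C1.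

Cutting C3-C5 and C1-O7 splits the ring across, into two pairs of neighbours: C1 with C3, and C5 with O7. The pair C1 and C3 keeps the methyl and difluoromethyl groups on C1 and two hydrogens on C3, and it becomes the alkene `[CH2:3]=[C:1](C)C(F)F`, with a methylene end at C3. C1 now has three neighbours, and its stereocentre is lost. The pair C5 and O7 keeps the carbonyl oxygen and leaves as carbon dioxide, `O=[C:5]=[O:7]`. C5 ends with two double bonds to oxygen, one of them to O7. The ring is gone, and one molecule has become two. Each fluorine stays on its carbon, and the methyl group stays as drawn.

Energies are electronic, at B3LYP-D3(BJ)/def2-SVP; the barrier is counted from the minimum at the reactant end of the path; each number in a solvent rests on single points at the gas-phase geometries and is set against the gas phase; 0.5 kcal/mol or less counts as about the same. For this splitting of the ring into alkene and carbon dioxide, the calculation finds a barrier of 38.3 kcal/mol in the gas phase. With the conductor-like model, acetonitrile lowers the barrier by 1.8 kcal/mol; toluene lowers it by 0.9 kcal/mol. With SMD, acetonitrile lowers the barrier by 1.5 kcal/mol; toluene lowers it by 0.7 kcal/mol. Which of the two continuum models is used, the conductor-like one or SMD, moves the barrier by no more than 0.5 kcal/mol for either solvent. The charges are IAO charges. The labelled atoms are C1, C3, C5 and O7 of the ring as drawn, and the bonds that change at them are C3-C5 and C1-O7, which break, and C3-C1 and O7-C5, which each rise to a double bond. Signs aside, the labelled atoms bear 0.27 e more charge at the transition state than at the reactant end of the path. Take 100 steps computed alike whose labelled atoms bear over 0.10 e more charge, signs aside, at the transition state: acetonitrile in the conductor-like model lowers the barrier in 64 of them, leaves it about the same in 20 and raises it in 16; this step is among the 64 with the lower barrier; in SMD acetonitrile lowers this step's barrier.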